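In `C[NH:3][CH:7]=O.N/[N:9]=[CH:2]\O>>C[NH:3][C@@H:2](O)[N:9](N)[CH:7]=O`, which bonds have to be made and broken, and how far can I trust a single barrier for a step like this?

Two bonds have to be made, N3-C2 and C7-N9, and one has to be broken, N3-C7, while C2-N9, drawn as a double bond, drops to a single bond. By its class are meant the steps of two public data sets, computed anew, that share its pattern of bonds formed, broken and changed in order between the same elements.

Let us take the two molecules in turn. The first, `C[NH:3][CH:7]=O`, is a formamide with a methyl group on nitrogen. Its nitrogen, N3, bears that methyl group and one hydrogen, and it is joined to the formyl carbon C7. C7 bears one hydrogen and a doubly bonded oxygen.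

The second molecule, `N/[N:9]=[CH:2]\O`, is an open chain of four heavy atoms. Its carbon, C2, bears one hydrogen and a hydroxyl group, and it is doubly bonded to N9. N9 bears an amino group, and it has no hydrogen of its own.

Now look at what the list of bonds asks of these atoms. N3 attaches to C2, and C7 attaches to N9, so the formyl group passes from N3 to N9 in the same step. No hydrogen changes place anywhere in the drawn reaction. At the saddle point, the reacting atoms N3, C2, N9 and C7 form a ring of four atoms.

The product, `C[NH:3][C@@H:2](O)[N:9](N)[CH:7]=O`, is open-chain. Its new feature is the carbon C2, which now carries four different groups: hydrogen, hydroxyl, the methylamino nitrogen N3 and N9. N9 now bears the formyl group beside its amino group, and N3 is left with its methyl group and its hydrogen.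

Counted from the separated molecules: electronic energies, gas phase, geometries from B3LYP-D3(BJ)/def2-SVP throughout.

The barrier of this step: 37.7 kcal/mol at M06-2X/def2-TZVP; 36.7 kcal/mol at ωB97M-V/def2-TZVP; the move, -1.0 kcal/mol.

Among the 106 steps of its class computed alike the median move is -0.8 kcal/mol; between -1.7 kcal/mol and 0.0 kcal/mol lie eight of ten: this step lies inside that span.

A next step of this class computed alike: its barrier at M06-2X/def2-TZVP plus the class's median, give or take 0.9 kcal/mol, is what to expect at ωB97M-V/def2-TZVP: it held in eight of ten or more of these steps.

This step's own sum, 36.9 kcal/mol, misses its barrier at ωB97M-V/def2-TZVP by 0.2 kcal/mol: within the allowance; without the median added the miss is 1.0 kcal/mol; this step is itself among the 106 steps counted.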